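In `C1CO[B:7]([CH2:1][CH:6]=[CH2:4])O1.C[CH:5]=[O:3]>>C[C@@H:5]([CH2:4][CH:6]=[CH2:1])[O:3][B:7]1OCCO1` the bonds to be made are C4-C5 and B7-O3, and the bond to be broken is C1-B7. The step drawn here, read from left to right, is an allylboration of an aldehyde. The boron compound, `C1CO[B:7]([CH2:1][CH:6]=[CH2:4])O1`, holds B7 in a five-membered ring: B7 is bonded to two oxygen atoms, and these are linked to each other through two methylene carbons. The third substituent on B7 is an allyl chain attached through C1, a methylene carbon. C1 is bonded to C6, which carries one hydrogen, and C6 is doubly bonded to C4, the terminal methylene carbon of the chain. The aldehyde, `C[CH:5]=[O:3]`, is acetaldehyde: C5 bears a methyl group and one hydrogen and is doubly bonded to O3. The chain joins the aldehyde through C4, the end that is not attached to boron, as C4-C5 forms. The new bond B7-O3 forms between boron and the aldehyde oxygen. In the same step, C1-B7 breaks, C4-C6 drops to a single bond, C6-C1 rises to a double bond, and O3-C5 drops to a single bond. At the saddle point the reacting atoms C1, C6, C4, C5, O3 and B7 form a ring of six atoms, with the shape of a boat. In the product, `[CH2:1]=[CH:6][CH2:4][C@H:5](C)[O:3][B:7]1OCCO1`, C5 is a stereocentre, drawn as one enantiomer, that bears the methyl group, the hydrogen, O3 and C4. C1 is now the terminal methylene carbon of an alkene, and B7 keeps its five-membered ring and has O3 as its third substituent. Barriers from the separated molecules, in electronic energy, in the gas phase, on geometries optimised at B3LYP-D3(BJ)/def2-SVP. At B3LYP/def2-SVP this step's barrier is 13.6 kcal/mol, at B3LYP-D3(BJ)/def2-SVP 5.7 kcal/mol: a move by -7.9 kcal/mol. Its class, 70 steps computed alike, has a median of -9.2 kcal/mol for that change, with eight of ten from -10.1 kcal/mol to -7.9 kcal/mol: this step lies at the upper edge of that span. The barrier at B3LYP/def2-SVP with the class's median added came within 1.3 kcal/mol of the barrier at B3LYP-D3(BJ)/def2-SVP in eight of ten or more of these steps: allow for as much on a next step of the class. For this step the sum is 4.4 kcal/mol and the barrier at B3LYP-D3(BJ)/def2-SVP 5.7 kcal/mol: 1.3 kcal/mol apart, within the allowance; taken as it is, the barrier at B3LYP/def2-SVP misses that at B3LYP-D3(BJ)/def2-SVP by 7.9 kcal/mol; this step is one of the 70 steps counted.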